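The step under examination, a ketone on an azirine ring meeting a ruthenium hydride, is `CC1=N[C@]1(/N=N/c1ccc(Br)cc1)[C:2](C)=[O:4].[RuH:1]<-1<-2<-3<-4<-5<-6([N](S(=O)(=O)C)CC[NH2:6]1)<-[cH]1[cH]6[cH]2[cH]5[cH]4[cH]13>>CC1=N[C@]1(/N=N/c1ccc(Br)cc1)[C@H:2](C)[OH:4].[Ru:1]1<-2<-3<-4<-5<-6(<-[cH]7[cH]2[cH]6[cH]3[cH]5[cH]47)[N](CC[NH:6]1)S(=O)(C)=O`. As drawn, C2-H1 and O4-H6 form while Ru1-H1 and N6-H6 break. The step is the reduction of a carbonyl group by a ruthenium hydride and the amine bound beside it. Arrows in the drawing mark atoms through which ligands lend electrons to the metal, and arrows from neighbouring carbons stand together for one side-on hold. Ru1 carries H1 directly, and N6, itself bonded to Ru1, carries H6. The ligands on Ru1 at the start include benzene and a mesylated ethylenediamine. The carbonyl carbon C2 holds a methyl group and sits on the azirine ring, whose ring carbon also bears an azo group ending in a bromophenyl ring. Taken in turn, H1, Ru1, N6, H6, O4 and C2 close a ring through the moving atoms. The two molecules form a single complex at the start and at the end. The neural network potential OrbMol v2 provided the coordinates and energies. The ketone becomes a secondary alcohol, with C2 still attached to the azirine ring.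

The forecaster had the drawing, the kind of step, the method and a note on the starting form, and no number. The forecaster reasoned that H1 and H6 would move together through one ring of atoms, with H1 leading. It judged the benzene ring a neutral, modest donor and the mesyl group a drain on the sulfonamide nitrogen, which left H1 only moderately hydridic but made H6 more acidic. It took C2 for a strong acceptor, its carbonyl lying beside a ring carbon with an imine-like nitrogen and an azo group, both withdrawing, though it allowed that this fully substituted neighbour opposed approach to the metal. It expected a hydrogen bond from H6 to O4 to pre-organise the pair and polarise the carbonyl further, and on those grounds it predicted a low barrier from the bound minimum. It reasoned that the electron-poor ketone made the saddle point somewhat early, with the new bond to H1 far from finished and H1 still closely held by Ru1. For the energy of the whole step, it weighed the new bonds to carbon and oxygen and the loss of the activated carbonyl against a metal left unsaturated, and it judged that these nearly cancelled, leaving the step slightly uphill.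

OrbMol v2 approximates ωB97M-V/def2-TZVPD; a small network trained at this level on similar steps corrected its electronic energies. What does the step cost? Barriers are counted from the first minimum, as gas-phase electronic energy. The computation returns a 16.3 kcal/mol barrier. The start is one located arrangement of the partners, in one conformer, which need not be the lowest. For the barrier the forecast came to 9.0 kcal/mol, 7.3 kcal/mol too low. The end lies 2.5 kcal/mol above the start. The guess of 1.0 kcal/mol for end minus start proved 1.5 kcal/mol too low. The electronic energies contain no zero-point energy, while a hydrogen moves in this step.

How far has the transfer gone? At the saddle point the hydride lies nearer to carbon than to the metal but still bridges both, and the proton is on the move. C2-H1 is 1.21 Å in the transition state, and at the transition state Ru1-H1 stands at 1.87 Å. On C2-H1 in the transition state the forecaster said 1.60 Å, which is 0.39 Å too long, and on Ru1-H1 in the transition structure the forecaster gave 1.70 Å, which is 0.17 Å too short. O4-H6 stands at 1.31 Å at the transition state, and N6-H6 measures 1.19 Å in the transition structure. At the saddle point the angle Ru1-H1-C2 comes to 145°, and at the saddle point the angle N6-H6-O4 comes to 164°. O4-C2 is 1.33 Å at the transition state, and at the saddle point Ru1-N6 is 2.09 Å. The account closes with two notes. Bond lengths at the start and the end are left out, as too few were checked. A stop on the way, at an ion pair in which only the hydride has moved, is not ruled out by this method, and it would mean a second saddle point.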